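Which bonds have to be made and broken in `C[S@H+:8][Si-:7](c1ccccc1)c1ccccc1>>C[S:8][SiH:7](c1ccccc1)c1ccccc1`? Si7-H8 has to be made and S8-H8 has to be broken. As drawn, from left to right, this step is a shift of a hydrogen from sulfur to silicon in the Lewis adduct of a silylene with a single thiol molecule, the second half of the insertion into the S-H bond, computed in the gas phase. The left side is a single molecule, `C[S@H+:8][Si-:7](c1ccccc1)c1ccccc1`. Its sulfur, S8, is drawn with a formal positive charge, and its silicon, Si7, with a formal negative charge. These opposite formal charges cancel, and the molecule is neutral overall. A methyl group and H8 both stand on S8, and S8 is drawn with a defined configuration, as a centre that holds three different groups. Two phenyl rings stand on Si7, which bears no hydrogen on this side and holds three bonds. The right side is again a single molecule, `C[S:8][SiH:7](c1ccccc1)c1ccccc1`, which can be named (methylsulfanyl)diphenylsilane. Both sides hold the same atoms. On the right, no atom carries a formal charge. Silicon now holds four bonds, and H8 is the atom that makes up the fourth. Sulfur holds two bonds on this side, where it held three on the left, and the drawing gives it no configuration. The two atoms that bear formal charges on the left are the two atoms between which H8 changes its partner, and H8 is the one atom in the molecule that does so.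

The geometries, the harmonic frequencies and the energies all come from one level, B3LYP-D3(BJ)/def2-SVP in the gas phase; in this class one molecule becomes another; both reaction energies are taken between the reactant and the product, each at its lowest located minimum, the reactant side's energy being taken off the product side's; free energies are for ideal gases at 298.15 K, each species at 1 atm; the entropy term of a correction is minus that temperature times the change of entropy, so a loss of entropy gives it a plus sign. A correction of -0.5 kcal/mol leads from this step's reaction energy of -47.1 kcal/mol in electronic energy to -47.6 kcal/mol in free energy. By itself the entropy term is -0.7 kcal/mol: no molecule is gained or lost, so almost none of the free motion becomes vibration, or vibration free motion; beside the entropy term stands +0.2 kcal/mol of zero-point energy and thermal enthalpy. Over 17,607 computed steps of every class in which one molecule becomes another (up to 26 non-hydrogen atoms), the median correction is +0.1 kcal/mol, four in five from -1.6 kcal/mol to +3.1 kcal/mol; where no class is known, the rule by the count of molecules adds nothing to the electronic reaction energy; keep a margin of 3.0 kcal/mol. For the 141 steps counted in this class alone the correction has a median of +1.3 kcal/mol and spans +0.5 kcal/mol to +2.2 kcal/mol in four cases of five; the step told here stands under that range. The class's rule gives a further step's reaction energy in free energy as its electronic reaction energy plus 1.3 kcal/mol, and its margin is 0.9 kcal/mol (how far that range reaches from its median: at least four in five of the counted steps stay within that margin); both margins are on the correction between the two kinds of energy, neither on the level's own error; a class whose margin is over half of its median (0.9 kcal/mol on 1.3 kcal/mol) settles the correction's sign in four cases of five and leaves its size between +0.5 kcal/mol and +2.2 kcal/mol: the sign carries over, the amount does not. On this step the rule by the count of molecules adds nothing: -47.1 kcal/mol against -47.6 kcal/mol computed, 0.5 kcal/mol apart, inside the count's margin of 3.0 kcal/mol. The class's rule yields -47.1 kcal/mol plus 1.3 kcal/mol, that is -45.8 kcal/mol, and leaves 1.8 kcal/mol to the computed -47.6 kcal/mol: outside the class's margin of 0.9 kcal/mol; on this step the rule by the count of molecules is the closer of the two.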